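`O=C1CC[N+:7](=[CH2:1])[N-:2]1.CC(=O)OCC[C:3]#[CH:4]`

A ring carbonyl group sits on N2, a ring methylene group on N7, and a two-carbon chain ending in an acetate ester on C3, while C4 carries a hydrogen, in the reaction as drawn: `O=C1CC[N+:7](=[CH2:1])[N-:2]1.CC(=O)OCC[C:3]#[CH:4]>>CC(=O)OCC[C:3]1=[CH:4][N:2]2C(=O)CC[N:7]2[CH2:1]1`. As drawn, from left to right, this step is a 1,3-dipolar cycloaddition of an azomethine imine to an alkyne.

On the left stand two separate molecules. One of them, `[CH2:1]=[N+:7]1CCC(=O)[N-:2]1`, is a five-membered ring made up of N2, N7, two methylene carbons and a carbonyl carbon. N2 and N7 are directly bonded; N2 bears the formal negative charge and N7 the formal positive charge. Outside the ring, N7 is double-bonded to C1, a methylene carbon. Its partner, `[CH:4]#[C:3]CCOC(C)=O`, is an open chain in which the alkyl oxygen of the ester is joined through two methylene groups to C3, and C3 is triple-bonded to the terminal carbon C4. On the right stands a single molecule, `CC(=O)OCC[C:3]1=[CH:4][N:2]2C(=O)CC[N:7]2[CH2:1]1`. Two bonds are new in it: C1-C3 forms between the methylene carbon and the inner alkyne carbon, and N2-C4 forms between the negatively charged nitrogen and the terminal alkyne carbon. A new five-membered ring closes through C1, C3, C4, N2 and N7, and it shares the bond between the two nitrogens with the ring already present. C1-N7 drops to a single bond, and C3-C4 is drawn as a double bond. N2 and N7 carry no formal charge on the product side.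

All energies are electronic energies in the gas phase; each reaction energy is taken between the separate, relaxed molecules of the two sides; both levels are run on one set of geometries, from B3LYP-D3(BJ)/def2-SVP. This step's reaction energy is -65.5 kcal/mol at B3LYP-D3(BJ)/def2-SVP and -54.3 kcal/mol at B3LYP-D3(BJ)/def2-TZVP: a shift of +11.2 kcal/mol. Within the class, over 448 counted steps, shifts run from +8.2 kcal/mol to +10.2 kcal/mol in eight cases of ten, with a median of +9.2 kcal/mol; this step is among those counted and lies over that span. On a further step of the class, its reaction energy at B3LYP-D3(BJ)/def2-SVP plus 9.2 kcal/mol stands for the one at B3LYP-D3(BJ)/def2-TZVP, usually to within 1.0 kcal/mol, as far as that span reaches from the median; what the margin covers is the shift's spread among the counted steps, not the error of either level. For this step the rule yields -65.5 kcal/mol plus 9.2 kcal/mol, that is -56.3 kcal/mol, where B3LYP-D3(BJ)/def2-TZVP gives -54.3 kcal/mol, a gap of 2.0 kcal/mol, outside the margin; without the median shift the two values lie 11.2 kcal/mol apart.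

How often such an estimate holds was counted on some computed cases of the class; for further cases it may hold less often.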